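`CCC(=O)[C:9]1=[CH:4][O:3][C:6]1(C)C>>CCC(=O)[C:9]([CH:4]=[O:3])=[C:6](C)C`

`C[C:6]1(C)[O:3][CH:4]=[C:9]1c1ncco1>>C[C:6](C)=[C:9](c1ncco1)[CH:4]=[O:3]`

Taken from left to right as drawn, the one reaction is a four-electron ring opening of a 2H-oxete and so is the other.

The single change between the two structures is the group on C9: the propanoyl member carries a propanoyl group there, bonded through its carbonyl carbon, and the oxazol-2-yl member carries an oxazol-2-yl group, a five-membered ring bonded through the carbon between its oxygen and its nitrogen. The left-hand side of each reaction is a four-membered ring of C9, C4, O3 and C6, in which C6 bears two methyl groups. The right-hand side of each is a ring-opened molecule in which C9 bears a formyl group, made up of C4 and O3, and C6 bears the two methyl groups. In both members O3-C6 is lost, and the ring is gone; O3-C4 rises to a double bond; C9-C6 rises to a double bond; and C4-C9 drops to a single bond. On each side the varied group stands on C9, itself an atom whose bonds change; C4 and C6 stand next to that position, and O3 further off.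

Structures are not part of the comparison: reactants and products are the gas-phase ones in both media; two reaction energies within 1.0 kcal/mol of each other are too close to call; otherwise the more negative one is named as the lower; right-hand side less left-hand side, taken between the reactant and the product, each at its lowest located minimum: that is either member's reaction energy; the reaction energies compared are electronic ones, from the single level B3LYP-D3(BJ)/def2-SVP.

In the gas phase the propanoyl member shows a reaction energy of -16.0 kcal/mol, the oxazol-2-yl member one of -19.2 kcal/mol; the two differ by 3.2 kcal/mol, with the oxazol-2-yl member the lower.

The propanoyl member's reaction energy in a conductor-like polarizable continuum model of toluene amounts to -16.5 kcal/mol, the oxazol-2-yl member's to -19.3 kcal/mol; the oxazol-2-yl member's reaction energy is the lower of the two, by 2.8 kcal/mol.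

The oxazol-2-yl member's reaction energy less the propanoyl member's equals the energy of an exchange on paper, in which the oxazol-2-yl member's reaction runs forwards and the propanoyl member's backwards.

Putting the conductor-like model of toluene in place of the gas phase shifts the propanoyl member's reaction energy by -0.5 kcal/mol and the oxazol-2-yl member's by -0.1 kcal/mol: the difference goes from -3.2 kcal/mol to -2.8 kcal/mol, a change of 0.4 kcal/mol.

The count for this class covers 368 pairs built from 264 reactions: by size, reaction energies shift by 0.5 kcal/mol in the median and differences change by 0.3 kcal/mol; eight in ten differences change by no more than 0.6 kcal/mol; a lower member can be named in the gas phase in 303 pairs: in the conductor-like model of toluene the same member is lower in 295, the other in none, and the call is too close in 8; this pair was itself counted.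

Given a further pair from this class, no correction is applied: the difference in the gas phase is taken over in the conductor-like model of toluene, and eight times out of ten that misses by 0.6 kcal/mol or less; of the 303 ranked pairs the ranking survives in 295; the 0.3 kcal/mol of a difference compares with 0.5 kcal/mol for a reaction energy on its own: larger, though not double; the accuracy of the continuum model is not what these counts test.

For this pair the rule is off by 0.4 kcal/mol, a miss within the 0.6 kcal/mol that covers eight pairs in ten; and the oxazol-2-yl member keeps the lower reaction energy from the gas phase to the conductor-like model of toluene.

How often such an estimate holds was counted on some computed cases of the class; for further cases it may hold less often.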